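Student: Can you walk me through which bonds change in this step, and what it costs?

Tutor: Gladly. Look at what has to change in `CCO[C@:8]1(C)[CH:5]=[CH:9][O:3]1>>CCO/[C:8](C)=[CH:5]/[CH:9]=[O:3]`: O3-C8 breaks, O3-C9 rises to a double bond, C5-C8 rises to a double bond, and C9-C5 drops to a single bond. One bond breaks and none forms between atoms that were apart, so the work lies in that single break and in three shifts of order around the ring. As drawn, from left to right, this step is a four-electron ring opening of a 2H-oxete.

Now read the substituents. The ring holds four atoms: O3, C8, C5 and C9. C8 bears an ethoxy group and a methyl group, while C5 and C9 each carry one hydrogen. In the drawn product, both groups are still on C8, and C9 has become the carbon of an aldehyde.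

One convention for what comes next: bond orders are Wiberg bond orders in the IAO basis and charges are IAO charges. That leaves several open questions. How far has the ring bond stretched when the top of the path is reached? Do the three bonds that change order keep pace with the break? Does either end of the breaking bond take up charge? Where between ring and open chain does the top lie?

Take the stretch. The calculation has an O3-C8 distance of 1.53 Å at the reactant end of the path and an O3-C8 distance of 2.11 Å at the transition state. The same saddle point carries O3-C8 with a bond order of 0.33. O3-C8 stands at 64% of its change in bond order.

What about the other three bonds? The optimised structure carries O3-C9 with a bond order of 1.36, C5-C8 with a bond order of 1.08 and C9-C5 with a bond order of 1.55.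

Next, the charge at the oxygen end, where the computed values are O3 with a charge of -0.41 e at the reactant end of the path and O3 with a charge of -0.52 e at the transition state. The carbon end has C8 with a charge of 0.42 e at the reactant end of the path and C8 with a charge of 0.42 e at the transition state.

So where does this point lie between the two ends? The transition state is late. And does the path pause anywhere on the way? Along the path the bonds change in one stage.

That brings us to your question of cost. For the energies, unless something else is named, an energy here is an electronic energy at B3LYP-D3(BJ)/def2-SVP in the gas phase, and a barrier is counted from the reactant at its lowest located minimum. Opening the ring takes a barrier of 8.9 kcal/mol in electronic energy above the reactant at its lowest located minimum at B3LYP-D3(BJ)/def2-SVP in the gas phase. And where does the step end? It closes with a -31.3 kcal/mol reaction energy in electronic energy between the separate, relaxed molecules of the two sides at B3LYP-D3(BJ)/def2-SVP in the gas phase.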